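`Cl[C:3]#[N+:2][O-:5].CN(c1ccccc1)[C:4]#[N:6]`

The bonds to make are C3-N6 and O5-C4, and you can read them straight off the reaction on the board: `Cl[C:3]#[N+:2][O-:5].CN(c1ccccc1)[C:4]#[N:6]>>CN(c1ccccc1)[c:4]1[o:5][n:2][c:3](Cl)[n:6]1`. Nothing in the drawing breaks outright. The step drawn here, read from left to right, is a 1,3-dipolar cycloaddition of a nitrile oxide to a cyano group. Partner A is `[O-:5][N+:2]#[C:3]Cl`, which bears N2, C3 and O5, and partner B is `CN([C:4]#[N:6])c1ccccc1`, which bears C4 and N6. Now look at what sits on the reacting atoms. C3 carries the chlorine, and C4 carries a nitrogen with a methyl and a phenyl group. In the product, N2, C3, N6, C4 and O5 make up a five-membered ring.

So what do you ask at this stage? How long are the two new contacts at the transition state, and do they grow in step? What becomes of N2-O5, C3-N2 and N6-C4, which are there from the start? Which partner gives electrons, what does it cost to bend each partner into shape, and how high is the barrier?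

Start with the geometry, since that is what you can picture. The optimised saddle point has C3-N6 at 2.05 Å and O5-C4 at 2.46 Å at the transition state. The computed path ends with a C3-N6 distance of 1.36 Å at the product end of the path and an O5-C4 distance of 1.35 Å.

How far has each new bond come? Bond orders are Wiberg bond orders in the IAO basis and charges are IAO charges, at B3LYP-D3(BJ)/def2-SVP. The saddle point carries C3-N6 with a bond order of 0.28 at the transition state and O5-C4 with a bond order of 0.15. Put as progress, C3-N6 has covered 23% of the way to its product bond order, and O5-C4 has covered 13% of the way to its product bond order. On average the two forming bonds stand at 18% of their change in bond order, and this is an early transition state. What about the sequence? Along the path O5-C4 lags behind C3-N6, and along the path the bonds change in one stage. The structure has a synchronicity of 0.74 at the transition state.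

And the bonds present from the start? The same structure holds N2-O5 with a bond order of 1.35 at the transition state, C3-N2 with a bond order of 2.08 and N6-C4 with a bond order of 2.49.

Which new bond carries the motion across the saddle point? The structure has a single imaginary frequency of 363i cm-1, and of the stretching of the two forming bonds in the imaginary mode, C3-N6 makes up 67%.

Now the electrons. Which way do they go? Partner B has given up 0.04 e of charge at the transition state, and partner A has taken up 0.04 e of charge at the transition state. Take one reacting atom as an example: C3 starts with a charge of -0.07 e on C3 at the reactant end of the path and then stands at a charge of 0.03 e on C3 at the transition state.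

You are ready for energies. For these, here the level is ωB97M-V/def2-TZVP//B3LYP-D3(BJ)/def2-SVP in the gas phase, energies are told in electronic energy and a barrier is measured from the separated molecules, save where something else is named. What does the bending cost you? The electronic distortion energy of partner B at B3LYP-D3(BJ)/def2-SVP in the gas phase, 3.8 kcal/mol, is smaller than that of partner A, 15.1 kcal/mol. Once the two partners are in shape, they meet with an electronic interaction energy of -13.1 kcal/mol between the two distorted partners at the transition state at B3LYP-D3(BJ)/def2-SVP in the gas phase.

How high is the climb, then? The calculation gives a 9.7 kcal/mol barrier in electronic energy above the separated molecules at ωB97M-V/def2-TZVP//B3LYP-D3(BJ)/def2-SVP in the gas phase. And where does the step end? The computed path closes with a reaction energy that comes to -75.4 kcal/mol in electronic energy between the separate, relaxed molecules of the two sides at ωB97M-V/def2-TZVP//B3LYP-D3(BJ)/def2-SVP in the gas phase.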